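The 2-fluorophenyl member is drawn as `C/[C:7](=[CH:8]/[C:2](C(F)(F)F)=[O:5])[O:1][C:4](=O)c1ccccc1F>>C[C:7](/[CH:8]=[C:2](/C(F)(F)F)[O:5][C:4](=O)c1ccccc1F)=[O:1]`, and the isopropyl member as `CC(C)[C:4](=O)[O:1]/[C:7](C)=[CH:8]\[C:2](C(F)(F)F)=[O:5]>>CC(C)[C:4](=O)[O:5]/[C:2](C(F)(F)F)=[CH:8]\[C:7](C)=[O:1]`. The two reactions drawn here belong to one class: read from left to right, each is a 1,5-shift of an acyl group between the two oxygens of an enol ester of a 1,3-dicarbonyl compound.

The single change between the two structures is the group on C4: the 2-fluorophenyl member carries there a benzene ring with fluorine on the ring carbon next to the point of attachment, and the isopropyl member carries a carbon bearing two methyl groups. Everything else in the two reactants is alike. C7 bears a methyl group and O1 and is double-bonded to C8. C8 bears one hydrogen and is bonded to C2, a ketone carbon that bears a trifluoromethyl group and is double-bonded to O5. O1 links C7 to C4, the carbonyl carbon of the acyl group. In both reactions, O5-C4 forms and O1-C4 breaks. Within the chain, C7-O1 and C2-C8 each rise to a double bond, whereas O5-C2 and C8-C7 each drop to a single bond. C4 is the atom at which the new bond forms and the old bond breaks, and the changed group is bonded directly to it. The carbonyl oxygen on C4 stays in place throughout. Each product is again an enol ester, now with the acyl group on O5: C2 bears the trifluoromethyl group and O5, while C7 is a methyl ketone carbon double-bonded to O1.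

No structure is optimised anew in the solvent model: the geometries are the gas-phase ones; for either member a barrier is the height above the reactant at its lowest located minimum; the barriers are given in electronic energy, all of them at B3LYP-D3(BJ)/def2-SVP; at 1.0 kcal/mol or less a gap counts as too close to call. The 2-fluorophenyl member comes to a barrier of 13.8 kcal/mol in the gas phase, the isopropyl member to one of 12.4 kcal/mol; the gap is 1.4 kcal/mol, and the lower barrier is the isopropyl member's. In a conductor-like polarizable continuum model of toluene one finds a barrier of 14.3 kcal/mol for the 2-fluorophenyl member and of 13.0 kcal/mol for the isopropyl member: the isopropyl member has the lower barrier, by 1.3 kcal/mol. With the change of medium the 2-fluorophenyl member's barrier moves by +0.5 kcal/mol and the isopropyl member's by +0.6 kcal/mol; the isopropyl member's barrier less the 2-fluorophenyl member's makes a gap of -1.4 kcal/mol before the change and of -1.3 kcal/mol after, a move of 0.1 kcal/mol. With 311 pairs of 235 reactions of this class counted, the same change of medium moves a barrier by 0.3 kcal/mol in the median and a pair's gap by 0.2 kcal/mol, sizes without sign; eight of ten gaps move by 0.5 kcal/mol or less; among the 175 pairs with a called gap in the gas phase the order is the same in the conductor-like model of toluene for 158, the other way round for none and too close to call for 17; this pair is one of those counted. With a further pair of the class in view, the gap in the conductor-like model of toluene is usually found within 0.5 kcal/mol of the gap in the gas phase; a single barrier moves further, though by less than twice as much: 0.3 kcal/mol in the median against 0.2 kcal/mol; what is counted is what the change of medium does to a pair's gap, not the error of the continuum model. This pair's gap moves by 0.1 kcal/mol, within the allowance of 0.5 kcal/mol; and the order stands: the lower barrier is the isopropyl member's in the gas phase and in the conductor-like model of toluene.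

How often such an estimate holds was counted on some computed cases of the class; for further cases it may hold less often.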